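A: Begin with what the forecaster could see. It had the drawn reactant `C[C:1](=O)[C@H:8](C)[C:3]([NH2:7])=O`, the two products `CC=C=O` and `CC(N)=O`, the bonds that change, and the method. It had no energy, no geometry and no frequency from the calculation.

B: Read me the structures, then.

A: C8 carries a methyl group and sits between two carbonyl carbons, C1 of the ketone and C3 of the amide. N7 is the amino nitrogen on C3. C1-N7 forms, C8-C1 breaks, and C3-N7 breaks. C1, C8, C3 and N7 make a ring of four atoms at the transition state.

B: How did the forecaster get from there to a barrier?

A: The forecaster reasoned that a four-centre thermal process should be costly, because the bonding changes would be poorly aligned. It thought the nitrogen lone pair would have to leave conjugation with its own carbonyl to reach C1. To the forecaster the methyl groups would help only slightly. The forecaster mistakenly judged the amide nitrogen, which is in fact a poor nucleophile, to be a reasonably good one toward the ketone, so it expected a somewhat reduced cost.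

B: And the geometry?

A: The forecaster assumed that making a ketene and an amide out of one molecule should cost energy. It inferred that the transition state would be late. It therefore expected both breaking bonds to be stretched considerably, and it guessed that C8-C1 would be the longer of the two.

B: Now the saddle point itself. What are the distances?

A: The calculation gives 1.71 Å for C1-N7 and 2.16 Å for C8-C1 and 1.54 Å for C3-N7 at the transition state. For reference, the starting structure has C8-C1 at 1.53 Å at the reactant end of the path and C3-N7 at 1.36 Å.

B: Is it a true saddle point, and what moves in it?

A: The calculation finds a single imaginary frequency of 414i cm-1. Within that mode, C1-N7 makes up 55% of the stretching of the three forming and breaking bonds in the imaginary mode, and C3-N7 makes up 7% of the stretching of the three forming and breaking bonds in the imaginary mode.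

B: How strong are the two breaking bonds there?

A: A convention comes in at this point: bond orders are Wiberg bond orders in the IAO basis and charges are IAO charges, at B3LYP-D3(BJ)/def2-SVP. By that measure, the bond order of C8-C1 at the transition state, 0.37, is smaller than that of C3-N7, 0.80. As for the ring as a whole, on average the three forming and breaking bonds stand at 49% of their change in bond order at the transition state. The calculation also finds that along the path the bonds change in one stage.

B: Then the energies. State the convention.

A: For the energies, what follows is electronic energy at ωB97M-V/def2-TZVP on geometries from B3LYP-D3(BJ)/def2-SVP in the gas phase wherever nothing else is named, with each barrier counted from the minimum at the reactant end of the path. The calculation gives a 61.6 kcal/mol barrier in electronic energy above the minimum at the reactant end of the path at ωB97M-V/def2-TZVP//B3LYP-D3(BJ)/def2-SVP in the gas phase. For the whole step it gives a reaction energy of 25.8 kcal/mol in electronic energy between the minima at the two ends of the path at ωB97M-V/def2-TZVP//B3LYP-D3(BJ)/def2-SVP in the gas phase.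

B: Go through the guesses one at a time. The height?

A: On the height, the blind forecast of 52.0 kcal/mol for the barrier in electronic energy above the minimum at the reactant end of the path at ωB97M-V/def2-TZVP//B3LYP-D3(BJ)/def2-SVP in the gas phase came out 9.6 kcal/mol too low.

B: The position of the saddle point along the path?

A: On the position, the blind forecast that the transition state would be late does not hold: the saddle point is central.

B: The carbon-carbon distance?

A: For that bond, the blind forecast of 2.15 Å for C8-C1 at the transition state came out 0.01 Å too short, which counts as a hit.

B: And the bond from the amide carbon to nitrogen?

A: For that one, the forecast of 2.00 Å for C3-N7 came out 0.46 Å too long.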